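`C=[C:1]1[N:5](C)[C:9](=O)[CH:4]1N`

C4-C1, N5-C9, C4-C9 and N5-C1 are the bonds that change in `C=[C:1]1[N:5](C)[C:9](=O)[CH:4]1N>>N[CH:4]=[C:9]=O.C=[C:1]=[N:5]C`. What changes in this step is this: a carbon-carbon bond breaks, a carbon-nitrogen bond breaks, a carbon-carbon single bond becomes a double bond and a carbon-nitrogen single bond becomes a double bond; the class of this step holds steps that start from one molecule, taken from two public data sets and computed anew, that share one pattern of such changes with it. Of a structure only the changing bonds, and which of them have an atom in common, decide on membership; 9 non-hydrogen atoms is the largest member's size. The reactant `C=[C:1]1[N:5](C)[C:9](=O)[CH:4]1N` is a four-membered lactam whose ring runs from C1 to N5, on to C9 and C4, and back to C1. C1 is a ring carbon that carries a methylene group through an exocyclic carbon-carbon double bond. N5 is the ring nitrogen, and it carries a methyl group. C9 is the carbonyl carbon of the lactam. C4 carries one hydrogen and an amino group. The two bonds that break are both ring bonds, and they share no atom: C4-C1 breaks and N5-C9 breaks, so the ring gives two separate molecules. The two remaining ring bonds are the ones whose order changes: C4-C9 rises to a double bond, and N5-C1 rises to a double bond. One product, `N[CH:4]=[C:9]=O`, is a ketene, in which C9 now bears a double bond to oxygen and a double bond to C4, while C4 bears the hydrogen and the amino group. The other product, `C=[C:1]=[N:5]C`, is a ketenimine, in which C1 now bears a double bond to the methylene carbon and a double bond to N5, while N5 bears the methyl group. B3LYP-D3(BJ)/def2-SVP for energies, geometries and harmonic frequencies alike, an ideal gas at 298.15 K and 1 atm; in this class one molecule passes through the saddle point, and barriers count from the minimum at the reactant end of the path. Three terms lead from the electronic barrier to the free energy of activation: zero-point energy, thermal enthalpy, and minus the temperature times the entropy, each as a change. This step's barrier: 68.9 kcal/mol in electronic energy, 64.3 kcal/mol in free energy; the correction is -4.6 kcal/mol. One molecule keeps its translation and nearly all its rotation: the entropy term alone comes to -1.2 kcal/mol. Over 77 counted steps of the class: a median correction of -3.5 kcal/mol, -4.7 kcal/mol to -2.2 kcal/mol for four in five; this step's correction lies inside that range. Taking 3.5 kcal/mol off the electronic barrier of each of these steps gave the one in free energy to within 1.3 kcal/mol in at least four cases in five: the margin to keep. 68.9 kcal/mol less 3.5 kcal/mol leaves 65.4 kcal/mol; computed: 64.3 kcal/mol; the gap, 1.1 kcal/mol, lies inside the margin. B3LYP-D3(BJ)/def2-SVP puts this step's electronic barrier too low: on the same geometries ωB97M-V/def2-TZVP gives 76.0 kcal/mol.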